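The bonds to be made and broken take their names from the atom labels in `[BH3-:4][NH3+:3].C/[N:7]=[CH:5]/CC(F)F>>[BH2:4][NH2:3].C[NH:7][CH2:5]CC(F)F`. As drawn, from left to right, this step is a transfer of two hydrogens from an amine borane to an imine. The amine borane carries three hydrogens on N3 and three on B4, with a formal positive charge on N3 and a formal negative charge on B4. H3 passes from N3 to N7: H3-N3 breaks and H3-N7 forms. H4 passes from B4 to C5: B4-H4 breaks and H4-C5 forms. The imine has a methyl group on N7, and C5 bears one hydrogen and a methylene group that leads to a carbon with two fluorines. C5-N7 drops to a single bond. In the amine product, N7 holds the methyl group, the former H3 and C5, and C5 holds two hydrogens. The other product has two hydrogens on each of B4 and N3, and both atoms are drawn without formal charge. A solvent model enters by single points alone, on the geometries optimised in the gas phase; each barrier stands above the separated molecules; every barrier here is an electronic energy at B3LYP-D3(BJ)/def2-SVP. This step's barrier is 3.4 kcal/mol in the gas phase and 9.5 kcal/mol in a conductor-like polarizable continuum model of toluene; the shift with the change of medium is +6.1 kcal/mol. Looking at all 117 counted steps of this class, this change of medium moves the barrier by +5.2 kcal/mol in the median; +3.7 kcal/mol to +6.1 kcal/mol covers eight of ten steps; this step, itself counted, lies at the upper edge of that span. Where a further step of this class comes in, the barrier in the gas phase plus 5.2 kcal/mol serves as the estimate of the one in the conductor-like model of toluene; the margin that goes with the estimate is 1.5 kcal/mol, the span's greatest distance from the median; no error of a continuum model is in that margin, only the spread of the shift. With this step's own numbers the rule reads 3.4 kcal/mol plus 5.2 kcal/mol, or 8.6 kcal/mol; in the conductor-like model of toluene the calculation finds 9.5 kcal/mol; the two lie 0.9 kcal/mol apart, inside the margin; without the 5.2 kcal/mol of the rule the gap is 6.1 kcal/mol. B3LYP-D3(BJ)/def2-SVP puts this step's gas-phase barrier too low: on the same geometries ωB97M-V/def2-TZVP gives 12.2 kcal/mol.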